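`O=C[C:6]#[N+:4][S-:7].CC[C:8]#[C:5]C(=O)OC`

Two bonds have to be made here, and none is cut outright. C6-C8 forms between the carbon end of a three-atom unit in one reactant and the ethyl-bearing alkyne carbon of the other; S7-C5 forms between the sulfur end of that same unit and the ester-bearing alkyne carbon. In the same step, the triple bonds C6-N4 and C8-C5 give up their triple character, and both remain as links in the new ring. The whole reaction, with its labels, is `O=C[C:6]#[N+:4][S-:7].CC[C:8]#[C:5]C(=O)OC>>CC[c:8]1[c:6](C=O)[n:4][s:7][c:5]1C(=O)OC`.

The molecule that supplies the three-atom unit is `O=C[C:6]#[N+:4][S-:7]`. Its backbone runs from C6 through N4 to S7, with a triple bond between C6 and N4, a formal positive charge on N4 and a formal negative charge on S7. C6 carries a formyl group, attached through the formyl carbon; N4 and S7 carry no substituent.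

The partner is `CC[C:8]#[C:5]C(=O)OC`. Its triple bond joins C8 and C5. An ethyl group stands on C8, and a methyl ester stands on C5, attached through the ester's carbonyl carbon.

The product is `CC[c:8]1[c:6](C=O)[n:4][s:7][c:5]1C(=O)OC`, an isothiazole. Its ring has five members. Read round the ring, S7 is bonded to N4 and to C5, N4 to C6, C6 to C8, and C8 to C5. Each group stays on the atom that carried it: the formyl group on C6, next to N4; the ethyl group on C8, between C6 and C5; the methyl ester on C5, next to S7. Nothing is lost along the way: the product holds every atom of both reactants.

This reaction's class has a card, which rests on 39 reactions of our own computing; each is, as drawn, a 1,3-dipolar cycloaddition of a nitrile sulfide to an alkyne, and has a path that joins its two ends; all of them pair a nitrile sulfide with an internal alkyne, and vary in the group on the nitrile sulfide's carbon and in the group on the beta carbon of the alkynoate. Energies are electronic energies at ωB97M-V/def2-TZVP//B3LYP-D3(BJ)/def2-SVP in the gas phase; a barrier counts from the separated molecules. The card's barriers have a median of 5.6 kcal/mol; eight of ten lie between 2.6 kcal/mol and 9.3 kcal/mol. How far such an estimate carries, the members show: left out in turn and given the median of the others, they are missed by 2.5 kcal/mol on the mean; for 44% of them the estimate lies within two kcal/mol. Made without this reaction, the estimate is 5.5 kcal/mol. Computed for this reaction itself, the barrier is 8.1 kcal/mol. Among the card's barriers this one lies inside the span that holds eight of ten. The estimate missed by 2.6 kcal/mol, too low; that is about as large as the card's mean error of 2.5 kcal/mol. At the saddle point, C6-C8: between 2.30 Å and 2.51 Å in eight of ten of the card's reactions, 2.41 Å by the card's estimate, 2.49 Å in the calculation; S7-C5: between 2.61 Å and 2.88 Å in eight of ten of the card's reactions, 2.71 Å by the card's estimate, 2.68 Å in the calculation. Judged by how far the bond changes have come, the transition state is early.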